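`C1CC([C:7]#[N+:9][S-:1])C1.CS[CH:6]=[CH2:8]>>CS[C@@H:6]1[C:7](C2CCC2)=[N:9][S:1][CH2:8]1`

`[CH:7]#[N+:9][S-:1].CS[CH:6]=[CH2:8]>>CS[C@H:6]1[CH:7]=[N:9][S:1][CH2:8]1`

Each of the two reactions drawn here, read from left to right, is a 1,3-dipolar cycloaddition of a nitrile sulfide to an alkene.

Both the cyclobutyl member and the hydrogen member use the same alkene, methyl vinyl sulfide, and the same three-atom unit of the nitrile sulfide. In that unit C7 is drawn triple-bonded to N9, which bears a formal positive charge, and N9 is bonded to S1, which bears a formal negative charge. In the alkene, C6 carries the sulfur of the methyl sulfide group, and C8 is the unsubstituted methylene end. In each reaction two bonds form: C7-C6 and S1-C8. No bond breaks. C6-C8 drops to a single bond, and C7-N9, drawn triple in the reactant, is drawn double in the product. The one group that is changed stands on C7: a cyclobutyl group, attached through one of its ring carbons, in the cyclobutyl member, and a hydrogen atom in the hydrogen member. C7 is itself a reacting atom, one end of the new bond to C6. Each product is a neutral five-membered ring of three carbons, one nitrogen and one sulfur. In that ring the varied group remains on C7, and the methyl sulfide group remains on C6.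

Each structure is the one optimised at B3LYP-D3(BJ)/def2-SVP, whatever the level of its energy; gaps of 1.0 kcal/mol or less are left uncalled; the numbers compared are electronic energies in the gas phase; either member's barrier starts from the separated molecules.

At B3LYP/def2-SVP the barrier is 15.1 kcal/mol for the cyclobutyl member and 13.4 kcal/mol for the hydrogen member: the two lie 1.7 kcal/mol apart, and the hydrogen member has the lower barrier.

The barriers at B3LYP-D3(BJ)/def2-SVP are 5.0 kcal/mol for the cyclobutyl member and 5.9 kcal/mol for the hydrogen member: the two lie 0.9 kcal/mol apart, too close to call.

Set against B3LYP/def2-SVP, B3LYP-D3(BJ)/def2-SVP moves the cyclobutyl member's barrier by -10.1 kcal/mol and the hydrogen member's by -7.5 kcal/mol; the gap, the hydrogen member's barrier less the cyclobutyl member's, goes from -1.7 kcal/mol to +0.9 kcal/mol: a move of 2.6 kcal/mol.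

With 522 pairs of 364 reactions of this class counted, a barrier's move has a median size of 9.3 kcal/mol, a gap's move one of 0.6 kcal/mol, and eight of ten gaps move by no more than 1.8 kcal/mol; of the 317 pairs whose gap is called at B3LYP/def2-SVP, the order is kept at B3LYP-D3(BJ)/def2-SVP by 227, turned round by 8 and too close to call for 82; this pair is one of those counted.

As for a further pair of this class, the gap at B3LYP/def2-SVP stands for the gap at B3LYP-D3(BJ)/def2-SVP, give or take 1.8 kcal/mol in eight cases of ten; the barriers themselves move at least twice as far: 9.3 kcal/mol in the median against 0.6 kcal/mol; these numbers are on the change of level alone, not on how true either level is.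

For this pair the gap's move is 2.6 kcal/mol: beyond the 1.8 kcal/mol of eight in ten; the pair's order, called at B3LYP/def2-SVP, comes too close to call at B3LYP-D3(BJ)/def2-SVP.

How often such an estimate holds was counted on some computed cases of the class; for further cases it may hold less often.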